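I start with the drawing: `n1c2c(n(c1O)Cc1ccccc1)[n:9]cnc2N.[CH3:8][Br:3]>>n1(c2[n+:9](cnc(N)c2nc1O)[CH3:8])Cc1ccccc1.[Br-:3]`. N9 is a nitrogen of the six-membered ring, and it carries no substituent. One neighbour of N9 is a ring carbon with a hydrogen. The other is a fusion carbon shared with the five-membered ring. That fusion carbon is bonded to the ring nitrogen with the benzyl group. The amino group stands on the six-membered ring, and the hydroxy group stands on the five-membered ring. Neither is on an atom next to N9. C8 carries three hydrogens and Br3, nothing else. I commit to the bookkeeping: N9-C8 forms and C8-Br3 breaks. In the product N9 has a formal positive charge and Br3 is an anion. The change drawn is an SN2 attack on an alkyl halide by a pyridine-type ring nitrogen.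

Now my questions. How long are the two bonds at the saddle point? How are N9, C8 and Br3 arranged there? Which partner gives electrons? How high is the barrier?

I take the distances. The bromomethane has C8-Br3 of length 1.94 Å in the path's first minimum. The saddle point shows lengths of 1.92 Å for N9-C8 and 2.49 Å for C8-Br3 at the saddle point, with an angle N9-C8-Br3 of 177° at the saddle. The product has N9-C8 at 1.47 Å in the path's last minimum.

Now the bonds themselves. I note that GFN2-xTB yielded charges and Wiberg bond orders. How much of each bond is present? I read N9-C8 with a bond order of 0.39 in the transition structure and C8-Br3 with a bond order of 0.54.

Next, electrons. The substrate has given up charge at the transition state, and the bromomethane has taken up charge at the saddle point.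

Last comes the energy. Here, numbers mean gas-phase electronic energy, counted from the isolated molecules, save where noted. A neural network potential named OrbMol v2 produced the energies and coordinates. For this step I get a barrier of 26.2 kcal/mol. The barrier belongs to a single initial conformer. The potential was fitted to ωB97M-V in def2-TZVPD.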